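`[O-]C(O[CH3:6])=[C+:2][OH:1]`

The bonds that change lie in a ring of three atoms at the transition state: C2, C6 and H6. In the reactant `[O-]C(O[CH3:6])=[C+:2][OH:1]`, C2 is drawn as a cationic carbon that carries the hydroxyl oxygen O1 and is double-bonded to the carbon bearing the anionic oxygen. C6 is the carbon of the methoxy group on that same neighbouring carbon, and H6 is one of its hydrogens. The product `O=C1O[CH2:6][C@@H:2]1[OH:1]` is a four-membered lactone in which C2 holds both the former H6 and the hydroxyl group. Reading one drawing against the other, C6-H6 breaks, C2-H6 forms, and C2-C6 forms, which closes the lactone ring. C2 thus inserts into a carbon-hydrogen bond of the methoxy group. Three questions are open. How long are the three bonds at the saddle point? How far has each come there? How high is the barrier, and how do the two sides compare in energy?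

The data set of Grambow, Pattanaik and Green reports no path followed down from this saddle point; it checked that the motion of the imaginary mode fits the bonds that change. The saddle point and the energies at B97-D3/def2-mSVP are the set's: electronic energies with zero-point energy in the gas phase, each side as the set optimised it. Ours, at B3LYP-D3(BJ)/def2-SVP on the set's geometries, are the bond orders (Wiberg, IAO basis), the IAO charges and any energy named at that level. The direction told here is the opposite of the one that the set lists, and the barrier at the set's level is counted from the set's own energies of the saddle point and of the side told here as the reactant.

The optimised saddle point has lengths of 1.38 Å for C6-H6 and 1.28 Å for C2-H6 and 2.23 Å for C2-C6 at the transition state. For reference, the bond that breaks stands with C6-H6 at 1.10 Å in the reactant, and the ring-closing bond has C2-C6 at 1.53 Å in the product. How far has each bond changed in the picture at the saddle point? On the hydrogen's two bonds: C6-H6 has made 58% of its change in bond order at the transition state, and C2-H6 has made 57% of its change in bond order. For the carbon-carbon bond, C2-C6 has made 36% of its change in bond order. In the comparison of the ring closure with the bond to hydrogen that breaks, C6-H6 is further along than C2-C6 at the transition state. Over the whole set, the three forming and breaking bonds have made 50% of their change in bond order on average at the transition state, and the saddle point is central.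

Does the drawn separation of charge show on the reacting carbon? The computed charges give C2 with a charge of -0.05 e in the reactant and C2 with a charge of -0.06 e at the transition state.

Now the energies. The insertion has a barrier of 12.1 kcal/mol above the reactant. Comparing the two sides, the calculation finds a -44.4 kcal/mol reaction energy. Opening the lactone again by the back reaction has a reverse barrier of 56.4 kcal/mol above the product.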